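Look at the two molecules before anything else. In `C[N-:9][N+:2]#[C:1]C(F)(F)F`, C1 carries the trifluoromethyl group, N2 stands between C1 and N9 with the formal positive charge, and N9 carries a methyl group and the formal negative charge. In `CC[C:5](=[O:8])C1CC1`, the carbonyl carbon C5 carries an ethyl group and a cyclopropyl ring, and O8 is its oxygen. Now you can read the whole change as drawn: `C[N-:9][N+:2]#[C:1]C(F)(F)F.CC[C:5](C1CC1)=[O:8]>>CC[C@@:5]1(C2CC2)[N:9](C)[N:2]=[C:1](C(F)(F)F)[O:8]1`.

As drawn, from left to right, this step is a 1,3-dipolar cycloaddition of a nitrile imine to a carbonyl group.

What has to happen? C1-O8 forms and N9-C5 forms, and O8-C5 drops to a single bond. C1-N2 is drawn triple on the left and double on the right. Five atoms, C1, N2, N9, C5 and O8, make up the new ring of the product.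

So how high is the barrier to all this? And does that number stay put when you change the kind of energy or the level of theory? Let us take these questions in turn.

Energies are given in electronic energy at ωB97M-V/def2-TZVP//B3LYP-D3(BJ)/def2-SVP in the gas phase and a barrier is counted from the separated molecules, unless something else is named. Start with the bare electronic energy: the calculation gives you a 10.0 kcal/mol barrier at ωB97M-V/def2-TZVP//B3LYP-D3(BJ)/def2-SVP in the gas phase, in electronic energy, above the separated molecules. Put in zero-point energy and you reach a 10.8 kcal/mol barrier at ωB97M-V/def2-TZVP//B3LYP-D3(BJ)/def2-SVP in the gas phase, in electronic energy with zero-point energy, above the separated molecules. Take enthalpy and you have a 10.4 kcal/mol barrier at ωB97M-V/def2-TZVP//B3LYP-D3(BJ)/def2-SVP in the gas phase, in enthalpy, above the separated molecules.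

What happens when you go to free energy? Here the calculation has a 25.0 kcal/mol barrier at ωB97M-V/def2-TZVP//B3LYP-D3(BJ)/def2-SVP in the gas phase, in free energy (harmonic, 1 atm), above the separated molecules. The low modes deserve a word. The treatment after Grimme places the entropy of each vibration between that of a harmonic oscillator and that of a free rotor, closer to the rotor the softer the vibration, while zero-point energy and enthalpy stay harmonic. Treated that way, the saddle point stands at a 25.3 kcal/mol barrier at ωB97M-V/def2-TZVP//B3LYP-D3(BJ)/def2-SVP in the gas phase, in free energy (low modes after Grimme, 1 atm), above the separated molecules.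

What about the standard state? Switch to the molar one and you find a 23.1 kcal/mol barrier at ωB97M-V/def2-TZVP//B3LYP-D3(BJ)/def2-SVP in the gas phase, in free energy (harmonic, 1 M), above the separated molecules. Combine it with the low modes after Grimme and you get a 23.4 kcal/mol barrier at ωB97M-V/def2-TZVP//B3LYP-D3(BJ)/def2-SVP in the gas phase, in free energy (low modes after Grimme, 1 M), above the separated molecules.

Now keep the geometries and change the level of theory. The barrier in electronic energy above the separated molecules in the gas phase, always with the saddle point and the minima on both sides as optimised at B3LYP-D3(BJ)/def2-SVP, comes to 5.8 kcal/mol at B3LYP-D3(BJ)/def2-SVP, 12.9 kcal/mol at B3LYP/6-31G(d), 8.6 kcal/mol at M06-2X/6-31G(d), 10.7 kcal/mol at ωB97X-D/6-311+G(d,p) and 10.0 kcal/mol at ωB97M-V/def2-TZVP. Take each level in turn against the level of the geometry. From B3LYP-D3(BJ)/def2-SVP to B3LYP/6-31G(d)//B3LYP-D3(BJ)/def2-SVP the barrier, counted from the separated molecules, rises by 7.1 kcal/mol; both barriers are in electronic energy in the gas phase. From B3LYP-D3(BJ)/def2-SVP to M06-2X/6-31G(d)//B3LYP-D3(BJ)/def2-SVP the barrier, counted from the separated molecules, rises by 2.8 kcal/mol; both barriers are in electronic energy in the gas phase. From B3LYP-D3(BJ)/def2-SVP to ωB97X-D/6-311+G(d,p)//B3LYP-D3(BJ)/def2-SVP the barrier, counted from the separated molecules, rises by 4.9 kcal/mol; both barriers are in electronic energy in the gas phase.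

And where does the step lead?

The path ends with a -39.1 kcal/mol reaction energy at B3LYP-D3(BJ)/def2-SVP in the gas phase, in electronic energy, between the minima at the two ends of the path. The step closes with a -47.0 kcal/mol reaction energy at ωB97M-V/def2-TZVP//B3LYP-D3(BJ)/def2-SVP in the gas phase, in electronic energy, between the minima at the two ends of the path.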